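What barrier and what reaction energy does each level of theory give for the step below, and what shift in the barrier does each bring against the level of the optimised structures?

In `O=[S:6]1(=O)[CH2:9][C:1](Cl)=[C:3](C2CCC2)[CH2:7]1>>O=[S:6]=O.Cl[C:1](=[CH2:9])[C:3](C1CCC1)=[CH2:7]`, S6 carries two oxygens and is bonded to two methylene carbons, C9 and C7. C9 is joined to C1, which bears the chlorine, and C7 is joined to C3, which bears the cyclobutyl ring. The ring as drawn has five atoms, and C1-C3 is its double bond. From left to right, C9-S6 and C7-S6 break, C9-C1 and C3-C7 each rise to a double bond, and C1-C3 drops to a single bond. As drawn, from left to right, this step is a cheletropic loss of sulfur dioxide from a 3-sulfolene to a diene.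

The saddle point and the minima on both sides were optimised at B3LYP-D3(BJ)/def2-SVP in the gas phase. Every other level below is a single point on those geometries. How high is the barrier at each level, what reaction energy stands beside it, and what shift separates each level from the level of the optimisation?

Unless something else is named, an energy here is an electronic energy at B3LYP-D3(BJ)/def2-SVP in the gas phase, and a barrier is counted from the reactant at its lowest located minimum. The reference for every comparison here is a barrier of 20.8 kcal/mol in electronic energy above the reactant at its lowest located minimum at B3LYP-D3(BJ)/def2-SVP in the gas phase. Beside it stands a reaction energy of 9.2 kcal/mol in electronic energy between the separate, relaxed molecules of the two sides at B3LYP-D3(BJ)/def2-SVP in the gas phase.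

What does B3LYP/6-31G(d) give for the same geometries? On those geometries, the calculation yields a barrier of 26.6 kcal/mol in electronic energy above the reactant at its lowest located minimum at B3LYP/6-31G(d)//B3LYP-D3(BJ)/def2-SVP in the gas phase. For the two sides of the reaction, it yields a reaction energy of 7.0 kcal/mol in electronic energy between the separate, relaxed molecules of the two sides at B3LYP/6-31G(d)//B3LYP-D3(BJ)/def2-SVP in the gas phase. Set against B3LYP-D3(BJ)/def2-SVP, B3LYP/6-31G(d)//B3LYP-D3(BJ)/def2-SVP raises the barrier, counted from the reactant at its lowest located minimum, by 5.9 kcal/mol, both in electronic energy in the gas phase.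

The next two levels carry one functional name and differ in basis set. The first of them, M06-2X/6-311+G(d,p), comes to a barrier of 29.6 kcal/mol in electronic energy above the reactant at its lowest located minimum at M06-2X/6-311+G(d,p)//B3LYP-D3(BJ)/def2-SVP in the gas phase. Its figure for the two sides is a reaction energy of 13.8 kcal/mol in electronic energy between the separate, relaxed molecules of the two sides at M06-2X/6-311+G(d,p)//B3LYP-D3(BJ)/def2-SVP in the gas phase. Set against B3LYP-D3(BJ)/def2-SVP, M06-2X/6-311+G(d,p)//B3LYP-D3(BJ)/def2-SVP raises the barrier, counted from the reactant at its lowest located minimum, by 8.8 kcal/mol, both in electronic energy in the gas phase.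

On the same geometries, the second basis set comes to a barrier of 33.8 kcal/mol in electronic energy above the reactant at its lowest located minimum at M06-2X/def2-TZVP//B3LYP-D3(BJ)/def2-SVP in the gas phase. The two sides stand apart by a reaction energy of 17.4 kcal/mol in electronic energy between the separate, relaxed molecules of the two sides at M06-2X/def2-TZVP//B3LYP-D3(BJ)/def2-SVP in the gas phase. Set against B3LYP-D3(BJ)/def2-SVP, M06-2X/def2-TZVP//B3LYP-D3(BJ)/def2-SVP raises the barrier, counted from the reactant at its lowest located minimum, by 13.1 kcal/mol, both in electronic energy in the gas phase.

Now the basis set stays and another functional name enters. On the same geometries, PBE0-D3(BJ)/def2-TZVP gives a barrier of 35.7 kcal/mol in electronic energy above the reactant at its lowest located minimum at PBE0-D3(BJ)/def2-TZVP//B3LYP-D3(BJ)/def2-SVP in the gas phase. For the two sides, the figure is a reaction energy of 26.9 kcal/mol in electronic energy between the separate, relaxed molecules of the two sides at PBE0-D3(BJ)/def2-TZVP//B3LYP-D3(BJ)/def2-SVP in the gas phase. Set against B3LYP-D3(BJ)/def2-SVP, PBE0-D3(BJ)/def2-TZVP//B3LYP-D3(BJ)/def2-SVP raises the barrier, counted from the reactant at its lowest located minimum, by 15.0 kcal/mol, both in electronic energy in the gas phase.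

One level remains. On the same geometries, ωB97X-D/6-311+G(d,p) comes to a barrier of 31.9 kcal/mol in electronic energy above the reactant at its lowest located minimum at ωB97X-D/6-311+G(d,p)//B3LYP-D3(BJ)/def2-SVP in the gas phase. Between the two sides lies a reaction energy of 13.7 kcal/mol in electronic energy between the separate, relaxed molecules of the two sides at ωB97X-D/6-311+G(d,p)//B3LYP-D3(BJ)/def2-SVP in the gas phase. Set against B3LYP-D3(BJ)/def2-SVP, ωB97X-D/6-311+G(d,p)//B3LYP-D3(BJ)/def2-SVP raises the barrier, counted from the reactant at its lowest located minimum, by 11.2 kcal/mol, both in electronic energy in the gas phase.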